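What could the forecaster see? It had the structures, the bonds that change and the question put to it, and no number of the calculation reached it. You stand in the same place now: `n1(cccc1)[CH:3][c:7]1ccccc1.c1c(cccc1)S(=O)(=O)[CH:1]=[CH2:6]>>c1ccccc1S(=O)(=O)[CH:1][CH2:6][C@@H:3](n1cccc1)[c:7]1ccccc1`. In kind, the step is an attack of a carbon radical on an alkene with an acceptor group.

What can you read off the drawing? C3 bears a phenyl ring, attached through C7, and the nitrogen of a pyrrole ring. C6 is the terminal carbon of the vinyl group, and C1 is the carbon that carries the sulfonyl group. One bond forms, C3-C6, and C6-C1 drops to a single bond. In the product the unpaired electron is drawn on C1.

How high should the barrier be? The forecaster reasoned that the radical at C3 is strongly stabilized, with its spin spread into the phenyl ring and further help from the pyrrole nitrogen. That stabilization would be lost on addition, so the barrier should exceed that of a simple alkyl radical. The forecaster also thought the radical fairly electron-rich and the alkene electron-poor. That polar match should lower the barrier through partial charge transfer to the sulfone. It expected attack at the terminal carbon to limit the cost. The rings and the sulfonyl group should attract each other before reaction, and the forecaster expected some of that attraction to be lost on reaching the addition geometry.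

And the forming bond? The forecaster expected the exothermic addition of a stabilized radical to have a fairly early transition state, and it expected C3-C6 to be long there.

Now you open the calculation. A neural network potential named OrbMol v2 yielded coordinates and energies. Counting starts at the complex of the two partners, in gas-phase electronic energy.

What is the barrier? The calculation yields an 11.7 kcal/mol barrier. The blind forecast of 12.0 kcal/mol for the barrier proved 0.3 kcal/mol too high. For the step as a whole there is a reaction energy of -7.2 kcal/mol, between the two end minima. One arrangement and conformer of the partners was followed, and a lower one is not ruled out.

Now the geometry, beginning with the carbon-carbon bond of the vinyl group. Here you find C6-C1 of length 1.32 Å at the reactant end of the path, C6-C1 measuring 1.37 Å at the transition state and C6-C1 measuring 1.48 Å at the path's end. The bond from C3 into the phenyl ring gives C3-C7 of length 1.41 Å in the path's first minimum, C3-C7 measuring 1.46 Å in the transition state and C3-C7 measuring 1.52 Å at the path's product end.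

And the new bond? The calculation shows a C3-C6 length of 1.56 Å at the path's product end and C3-C6 measuring 2.13 Å at the saddle point. The guess of 2.26 Å for C3-C6 turned out 0.13 Å too long. The potential was trained to match ωB97M-V in def2-TZVPD.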